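At first sight of the two structures the forecaster thought of the ends of a conjugated chain. The step in question is `CC(C)(C)[C:5](=[CH2:8])/[CH:3]=[CH:9]\[CH:11]=[CH:7]/[CH3:4]>>CC(C)(C)/[C:5]([CH3:8])=[CH:3]/[CH:9]=[CH:11]\[CH:7]=[CH2:4]`. The step drawn here, read from left to right, is a [1,7]-sigmatropic hydrogen shift.

What can be read off the drawing before any number? On the left, C4 is a methyl carbon that holds H4, and C8 is the methylene end attached to C5, which also bears the tert-butyl group. Read along the chain, the carbons run C4, C7, C11, C9, C3, C5, C8. The bond H4-C4 breaks and the bond H4-C8 forms. Along the chain, C5-C8, C9-C3 and C7-C11 drop to single bonds, while C3-C5, C11-C9 and C4-C7 rise to double bonds.

The forecaster reasoned that the chain could coil and bring C4 close to C8. The forecaster pictured the hydrogen passing across that gap in a single concerted event. The forecaster judged that neither end had a bias strong enough to make the transfer lopsided. The forecaster concluded that the step would be close to thermoneutral. A transfer between two such similar carbons should have a central transition state, with the hydrogen roughly midway between C4 and C8. Both partial bonds were expected to stretch alike, with H4-C4 a touch longer than H4-C8. From that picture the forecaster inferred a definite height for the barrier.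

A sceptic now has several things to ask, and the geometry comes before the energy. What kind of stationary point joins the two sides? The optimised saddle point has a single imaginary frequency of 1472i cm-1. Along the path the bonds change in one stage.

How long does the breaking bond become? The path opens with H4-C4 measuring 1.11 Å at the reactant end of the path. The saddle point then has H4-C4 measuring 1.39 Å at the transition state. The forecast of 1.43 Å for H4-C4 is 0.04 Å longer than the calculated value and counts as a hit.

And the bond that receives the hydrogen? On that side the calculation places H4-C8 measuring 1.36 Å. The forecast of 1.40 Å for H4-C8 is 0.04 Å longer than the calculated value and counts as a hit. The path closes with H4-C8 measuring 1.10 Å at the product end of the path.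

Lengths leave one question open: how much bond remains on each side of the moving hydrogen? The bond orders are of Wiberg's kind, in the IAO basis and the charges are IAO charges, at B3LYP-D3(BJ)/def2-SVP. The saddle point carries an H4-C4 bond order of 0.44 at the transition state and an H4-C8 bond order of 0.47. H4-C4 has covered 53% of the way to its product bond order, and H4-C8 has covered 50% of the way to its product bond order. On average the two forming and breaking bonds stand at 52% of their change in bond order. Alongside these figures stands a synchronicity of 0.97 at the transition state. As to the place of the saddle point on the path, the blind forecast that the transition state would be central holds: the saddle point is central. The motion at the saddle point tells the same kind of thing in another measure: H4-C4 makes up 51% of the stretching of the two forming and breaking bonds in the imaginary mode, and H4-C8 makes up 49% of the stretching of the two forming and breaking bonds in the imaginary mode.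

What happens meanwhile in the chain between the two ends? The chain shows a C4-C7 bond order of 1.37 at the transition state, a C11-C9 bond order of 1.41 and a C3-C5 bond order of 1.41. Alongside them stand a C7-C11 bond order of 1.45, a C9-C3 bond order of 1.44 and a C5-C8 bond order of 1.35.

Does charge move along with the hydrogen? The hydrogen itself starts with 0.14 e on H4 at the reactant end of the path and then carries 0.16 e on H4 at the transition state. The carbon it leaves starts with -0.38 e on C4 at the reactant end of the path and then carries -0.34 e on C4 at the transition state. The carbon that receives it starts with -0.30 e on C8 at the reactant end of the path and then carries -0.34 e on C8 at the transition state.

That leaves the question of cost, and an energy needs its terms stated. For the energies, what follows is enthalpy at ωB97M-V/def2-TZVP on geometries from B3LYP-D3(BJ)/def2-SVP in the gas phase wherever nothing else is named, with each barrier counted from the reactant at its lowest located minimum. For the whole step the calculation gives a reaction energy of -1.5 kcal/mol in enthalpy between the separate, relaxed molecules of the two sides at ωB97M-V/def2-TZVP//B3LYP-D3(BJ)/def2-SVP in the gas phase. How high is the climb to the saddle point? It comes out as a barrier of 24.4 kcal/mol in enthalpy above the reactant at its lowest located minimum at ωB97M-V/def2-TZVP//B3LYP-D3(BJ)/def2-SVP in the gas phase. The blind forecast of 22.5 kcal/mol for the barrier in enthalpy above the reactant at its lowest located minimum at ωB97M-V/def2-TZVP//B3LYP-D3(BJ)/def2-SVP in the gas phase lies 1.9 kcal/mol under the calculated value and counts as a hit.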